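`[H]/N=C1/C[O:2][CH2:9][O:5]1`

Look with me at what sits on the reacting carbon. C9 is a ring carbon that carries two hydrogens, H9a and H9b, and it stands between two ring oxygens, O2 and O5. The other neighbour of O2 is a methylene carbon. The other neighbour of O5 is the ring carbon that bears the imine group, whose nitrogen carries one hydrogen. The step in front of you is `[H]/N=C1/C[O:2][CH2:9][O:5]1>>[H][H].[H]/N=C1/C[O+:2]=[C-:9][O:5]1`. By its class are meant the steps of two public data sets, computed anew, that share its pattern of bonds formed, broken and changed in order between the same elements.

What do you have on the left? One neutral molecule, a five-membered ring of three carbons and two oxygens, with the imine group attached outside the ring. And on the right? Two species: the hydrogen molecule `[H][H]` and the ring `[H]/N=C1/C[O+]=[C-]O1`.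

Which bonds change? C9-H9a breaks and C9-H9b breaks, while H9a-H9b forms. How many hydrogens does the ring lose, and from where? Two, both from the same carbon, and you find them joined to each other in the departing molecule. O2-C9 rises to a double bond. What does each reacting atom bear now? C9 bears no hydrogen and a formal negative charge, and O2 bears a formal positive charge, so the ring as a whole stays neutral. The methylene carbon and the imine group keep their bonds as drawn. At the saddle point, three of the five named atoms, C9, H9a and H9b, form a ring, and O2-C9, a bond that changes, lies outside it.

On geometries from B3LYP-D3(BJ)/def2-SVP throughout: electronic energies in the gas phase, with barriers from the minimum at the reactant end of the path. This step's barrier is 90.6 kcal/mol at M06-2X/def2-TZVP and 87.7 kcal/mol at ωB97M-V/def2-TZVP: it moves by -2.9 kcal/mol. Over 75 steps of the class, computed alike, that change has a median of -2.8 kcal/mol; its middle eight tenths run from -3.0 kcal/mol to -2.5 kcal/mol: this step lies inside that span. The barrier at M06-2X/def2-TZVP with the class's median added came within 0.3 kcal/mol of the barrier at ωB97M-V/def2-TZVP in eight of ten or more of these steps: allow for as much on a next step of the class. This step's own sum, 87.8 kcal/mol, misses its barrier at ωB97M-V/def2-TZVP by 0.1 kcal/mol: within the allowance; taken as it is, the barrier at M06-2X/def2-TZVP misses that at ωB97M-V/def2-TZVP by 2.9 kcal/mol; this step is itself among the 75 steps counted.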